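A: The first look goes to the structures: `C1COC(=O)C2=CO[C@H]([C@@H]([C@@H]21)C=C)O[C@@H]1O[C@H](COC(=O)C)[C@H:2]([C@H:6]([O:4][C:5](C)=[O:9])[C@H]1OC(c1cccc(O)c1O)=O)OC(C)=O>>c1c(C(O[C@H]2[C@H](O[C@H]3[C@H](C=C)[C@@H]4CCOC(C4=CO3)=O)O[C@@H]([C:2](OC(C)=O)=[CH:6]2)COC(C)=O)=O)c(O)c(cc1)O.[C:5](=[O:4])([OH:9])C`. The forecaster thought at once that the carbonyl oxygen O9 would reach across to H2.

B: What can be read off the drawing?

A: C6 carries an acetate through O4, with C5 as its carbonyl carbon and O9 as its carbonyl oxygen. C2, next to C6 in the ring, carries H2 and a second acetoxy group. O9-H2 forms, while C6-O4 and C2-H2 break.

B: Name the step.

A: In kind, the step is a loss of acetic acid from an acetate.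

B: How did the forecaster picture it?

A: The forecaster reasoned that one concerted cyclic step would break C6-O4 and move H2 to O9. It assumed that the C6-O4 stretch would run ahead of the hydrogen transfer. C6 should then gain cationic character.

B: What would that cost?

A: The forecaster judged that the oxygen substituents flanking C6 would offer poor support for positive charge. It thought the ring would have to twist to bring H2 and the leaving oxygen closer. The forecaster argued that a polar transition state would get only limited help in the gas phase. It concluded that these costs would push the barrier up.

B: And the two breaking bonds?

A: The forecaster pictured C6-O4 heavily stretched at the saddle point. It pictured C2-H2 substantially elongated too.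

B: Now the calculation.

A: Both geometries and energies rest on OrbMol v2 (a neural network potential). The potential mimics ωB97M-V/def2-TZVPD. Every electronic energy includes a correction from a small network trained on like steps at the potential's target DFT level. The zero is the reactant-side minimum, in gas-phase electronic energy.

B: How high is the climb?

A: This step has an activation barrier of 51.6 kcal/mol. The blind guess of 50.0 kcal/mol for the barrier came out 1.6 kcal/mol too low. The barrier belongs to a single initial conformer.

B: And the energy of the whole step?

A: It comes with a 1.3 kcal/mol reaction energy from one end of the path to the other, with the products together as one complex.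

B: Then the bonds.

A: The Wiberg bond orders were computed with GFN2-xTB. The acetate unit carries a bond order of 1.45 for O4-C5 at the saddle and a bond order of 1.41 for C5-O9. In the ring, the calculation finds a bond order of 1.30 for C2-C6.

B: What about the bond to the leaving oxygen?

A: It carries a bond order of 0.43 for C6-O4. The reactant has C6-O4 measuring 1.43 Å at the path's reactant end, and the saddle point has C6-O4 of length 1.87 Å in the transition state. The guess of 2.20 Å for C6-O4 ended up 0.33 Å too long.

B: Where is H2?

A: Toward oxygen, the computed structure shows an O9-H2 distance of 1.18 Å in the transition structure, alongside a bond order of 0.50 for O9-H2. The acid formed has O9-H2 measuring 0.98 Å at the path's product end. Toward carbon, the computed figure is a bond order of 0.32 for C2-H2 at the saddle point. By bond order, the guess that C6-O4 would run ahead of the hydrogen transfer did not hold, as C2-H2 is further broken. The reactant has C2-H2 of length 1.09 Å at the path's start, and the saddle point has a C2-H2 length of 1.46 Å in the transition structure. The guess of 1.32 Å for C2-H2 proved 0.14 Å too short. Zero-point energy is left out of the electronic energies, while a hydrogen moves in this step. A hydrogen bond that is not drawn joins the former H2 to a carbonyl oxygen at the end.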